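Before any energy is allowed in, what does the drawing itself settle? The nitrone `C1CC1[N+:8](=[CH2:5])[O-:3]` has a methylene end at C5 and an oxygen end at O3, with a formal negative charge on O3 and a formal positive charge on N8. A cyclopropyl group sits on N8, next to both reacting ends and on neither of them. The alkene `C/[CH:4]=[CH:2]/C(F)(F)F` is drawn trans, and its two reacting carbons are distinct: C4 bears the methyl group and C2 bears the trifluoromethyl group.

Which bonds can form? Each end of the nitrone must find one alkene carbon, and that allows two pairings. One way, `C1CC1[N+:8](=[CH2:5])[O-:3].C/[CH:4]=[CH:2]/C(F)(F)F>>C[C@H:4]1[O:3][N:8](C2CC2)[CH2:5][C@@H:2]1C(F)(F)F`, forms C5-C2 and O3-C4 and gives `C[C@H]1ON(C2CC2)C[C@@H]1C(F)(F)F`. The other way, `C1CC1[N+:8](=[CH2:5])[O-:3].C/[CH:4]=[CH:2]/C(F)(F)F>>C[C@@H:4]1[CH2:5][N:8](C2CC2)[O:3][C@H:2]1C(F)(F)F`, forms C5-C4 and O3-C2 and gives `C[C@@H:4]1[CH2:5][N:8](C2CC2)[O:3][C@H:2]1C(F)(F)F`. In both, C2-C4 drops to a single bond, C5-N8 drops to a single bond, and a ring of five atoms closes. Each pairing can also pass through an endo or an exo transition state. That makes four paths: the endo and exo methyl-bearing carbon at oxygen paths, and the endo and exo methyl-bearing carbon at carbon paths.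

What could be anticipated from these drawings alone? The forecaster reasoned that the trifluoromethyl group would pull electron density out of the double bond and leave the low empty orbital mainly on C4. It reasoned that O3 would be the nucleophilic end and would bond to C4, with C5 bonding to C2. The two methyl-bearing carbon at oxygen paths should then lie below the two methyl-bearing carbon at carbon paths. The forecaster reasoned that exo should lie below endo in each pair, and that this gap should be smaller than the gap between the two pairings.

Unless something else is named, an energy here is an electronic energy at ωB97M-V/def2-TZVP on geometries from B3LYP-D3(BJ)/def2-SVP in the gas phase and a barrier is counted from the separated molecules. Concerning the four barriers, the blind forecast that the barriers would rise in the order the exo methyl-bearing carbon at oxygen path, the endo methyl-bearing carbon at oxygen path, the exo methyl-bearing carbon at carbon path and the endo methyl-bearing carbon at carbon path does not hold: in rising order of the barrier in electronic energy above the separated molecules at ωB97M-V/def2-TZVP//B3LYP-D3(BJ)/def2-SVP in the gas phase: the exo methyl-bearing carbon at oxygen path, 9.3 kcal/mol; the endo methyl-bearing carbon at carbon path, 13.1 kcal/mol, and the endo methyl-bearing carbon at oxygen path, 13.1 kcal/mol, about the same; the exo methyl-bearing carbon at carbon path, 16.4 kcal/mol.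

What has happened to the bonds at each of these saddle points? Two terms need fixing: the charges are IAO charges and the bond orders are of Wiberg's kind, in the IAO basis, at B3LYP-D3(BJ)/def2-SVP.

Take the endo methyl-bearing carbon at oxygen path. C5-C2 has made 37% of its change in bond order at the transition state of the endo methyl-bearing carbon at oxygen path, while O3-C4 has made 39% of its change in bond order. Does one bond stand in front? At the transition state of the endo methyl-bearing carbon at oxygen path, O3-C4 and C5-C2 are about equally far along. Where does this saddle point sit on its path? The transition state of the endo methyl-bearing carbon at oxygen path is early. Its alkene carbons carry -0.26 e on C2 at the transition state of the endo methyl-bearing carbon at oxygen path and -0.03 e on C4.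

The endo methyl-bearing carbon at carbon path needs the same questions. C5-C4 has made 47% of its change in bond order at the transition state of the endo methyl-bearing carbon at carbon path, while O3-C2 has made 35% of its change in bond order. And its place on the path? The transition state of the endo methyl-bearing carbon at carbon path is central. Here the alkene carbons carry -0.14 e on C4 at the transition state of the endo methyl-bearing carbon at carbon path and -0.16 e on C2.

Now the exo methyl-bearing carbon at oxygen path. C5-C2 has made 41% of its change in bond order at the transition state of the exo methyl-bearing carbon at oxygen path, and O3-C4 has made 39% of its change in bond order. Is either bond in front here? At the transition state of the exo methyl-bearing carbon at oxygen path, C5-C2 and O3-C4 are about equally far along. As to position, the transition state of the exo methyl-bearing carbon at oxygen path is early. The charges on the alkene carbons are -0.25 e on C2 at the transition state of the exo methyl-bearing carbon at oxygen path and -0.03 e on C4.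

That leaves the exo methyl-bearing carbon at carbon path. C5-C4 has made 44% of its change in bond order at the transition state of the exo methyl-bearing carbon at carbon path, and O3-C2 has made 34% of its change in bond order. What of its position? The transition state of the exo methyl-bearing carbon at carbon path is early. The calculation places -0.14 e on C4 at the transition state of the exo methyl-bearing carbon at carbon path and -0.15 e on C2.

Which comparison can the barriers support? The exo methyl-bearing carbon at oxygen path is favoured over the endo methyl-bearing carbon at carbon path, of the paths computed. The gap between those two is plain: the barrier in electronic energy above the separated molecules at ωB97M-V/def2-TZVP//B3LYP-D3(BJ)/def2-SVP in the gas phase of the endo methyl-bearing carbon at carbon path lies 3.8 kcal/mol above that of the exo methyl-bearing carbon at oxygen path. The two oxygen paths share one product, and for them the barrier in electronic energy above the separated molecules at ωB97M-V/def2-TZVP//B3LYP-D3(BJ)/def2-SVP in the gas phase of the exo methyl-bearing carbon at oxygen path lies 3.8 kcal/mol below that of the endo methyl-bearing carbon at oxygen path. Between the two exo paths, the barrier in electronic energy above the separated molecules at ωB97M-V/def2-TZVP//B3LYP-D3(BJ)/def2-SVP in the gas phase of the exo methyl-bearing carbon at oxygen path lies 7.1 kcal/mol below that of the exo methyl-bearing carbon at carbon path.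

One quantity remains, the energy of the two products. How do the four paths stand there? In rising order of the reaction energy in electronic energy between the separate, relaxed molecules of the two sides at ωB97M-V/def2-TZVP//B3LYP-D3(BJ)/def2-SVP in the gas phase: the endo methyl-bearing carbon at oxygen path, -36.5 kcal/mol, and the exo methyl-bearing carbon at oxygen path, -36.5 kcal/mol, about the same; the endo methyl-bearing carbon at carbon path, -35.0 kcal/mol, and the exo methyl-bearing carbon at carbon path, -35.0 kcal/mol, about the same. Does the reaction energy go along with the barrier here?

Among the four paths, in every pair that differs in both, the lower barrier in electronic energy above the separated molecules at ωB97M-V/def2-TZVP//B3LYP-D3(BJ)/def2-SVP in the gas phase goes with the lower reaction energy between the separate, relaxed molecules of the two sides; in two further pairs the barrier differs though the reaction energy does not. The calculated paths are named endo and exo by the alkene's methyl group. The more usual naming goes by its trifluoromethyl group, and swaps the two words. So wherever the forecast reasons from that group, its exo is the path called endo in the results, and its endo the path called exo, and the verdicts on it should be read with that swap.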